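Starting structures, as drawn: `C[C:10](C)=[C:14](N)N[CH:2]=[O:11]` for the first reaction, `C[CH2:1][C:3](C)(CN[CH:5]=[O:7])[OH:12]` for the second. The first structure has five carbons, two nitrogens and one oxygen, and no ring. Two methyl groups stand on C10, and C10 is double-bonded to C14. C14 carries two nitrogens: a plain amino group and the nitrogen of a formamide unit. That formamide nitrogen bears one hydrogen and links C14 to the formyl carbon C2. C2 has one hydrogen of its own and a double bond to O11. So there are two double bonds in the molecule, one between carbons and one between carbon and oxygen, and a single nitrogen stands between C14 and C2.

The second structure has six carbons, one nitrogen and two oxygens, and again no ring. C3 carries four groups: an ethyl group attached through its methylene carbon C1, a methyl group, a hydroxyl group made up of O12 and H12, and a methylene group that leads on to a nitrogen. That nitrogen bears one hydrogen and the formyl group, with C5 as the formyl carbon and O7 as its oxygen. So there is a formamide unit here too, at the end of an arm on the carbon with the hydroxyl group. H12 is the one hydrogen on a labelled oxygen, which already tells me where to look.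

Now the right-hand sides: the first reaction ends at `C[C:10]1(C)[O:11][CH:2]2N[C:14]21N`, the second at `C[CH2:1][CH:5](NC[C:3](C)=[O:12])[OH:7]`.

The first product has two rings and no double bond at all. Two new bonds are drawn. C14-C2 forms between the carbon with the two nitrogens and the formyl carbon. C10-O11 forms between the dimethyl carbon and the formyl oxygen. C14-C10 drops to a single bond, and C2-O11 drops to a single bond. No bond breaks outright: what happens to the two double bonds is a change of order. C10, O11, C2 and C14 make up a ring of four atoms, three carbons and one oxygen. C2, C14 and the nitrogen that linked them make up a ring of three atoms. The two rings share C14-C2: that one new bond belongs to both. What is there at the end that was not there at the start: an oxygen with a carbon on each side, and a nitrogen inside a ring. What is gone: the alkene and the formamide. Ten bonds to hydrogen on the left, the same ten on the right, and none of them changes.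

The second product has no ring and one double bond. Here two bonds form and two break. C1-C3 breaks and C5-C1 forms: the ethyl group moves from C3 to the formyl carbon C5. O12-H12 breaks and O7-H12 forms: H12 moves from the hydroxyl oxygen on C3 to the formyl oxygen. C3-O12 rises to a double bond, so C3 ends as a ketone carbon with its methyl group and its methylene arm. C5-O7 drops to a single bond, so C5 ends with O7 and H12 as a hydroxyl group, the ethyl group, the nitrogen and its own hydrogen. The carbon-oxygen double bond has changed places: it stands next to the nitrogen on the left and one methylene group away from it on the right. New at the end: a ketone, and a carbon with a hydroxyl group and a nitrogen on it. Gone: the formamide. Thirteen bonds to hydrogen on either side of the arrow, with O7-H12 in the place of O12-H12.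

Where do the two line up? In both, a formyl group on a nitrogen changes: its carbon gains a new bond to a carbon, and its carbon-oxygen double bond drops to a single bond. Its oxygen gains a new bond too, to a carbon in the first reaction and to a hydrogen in the second. Where they part: the first reaction closes two rings and the second closes none; the first cuts no bond outright, the second cuts a carbon-carbon bond and a bond to hydrogen. At the transition state the reacting atoms form a ring of four atoms in the first reaction and a ring of six atoms in the second.

Side by side, one or more of the bonds that form or break in the second reaction end at a hydrogen atom, in the first reaction none does; both start from one molecule and end as one; the two are paired because their electronic barriers lie within 5.0 kcal/mol, their heavy atoms within three, they share no molecule and are not of one class.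

Each drawing is one step, with one saddle point between the left side and the right side. Each barrier is counted from the minimum at the reactant end of the path; all stand at ωB97M-V/def2-TZVP on geometries from B3LYP-D3(BJ)/def2-SVP in the gas phase. Zero-point and thermal terms come from a frequency calculation at B3LYP-D3(BJ)/def2-SVP, at 298.15 K.

From electronic energy to free energy, the first reaction's barrier in kcal/mol reads 87.2 (electronic energy), 84.9 (zero-point energy added), 84.3 (enthalpy), 86.3 (free energy, harmonic, 1 atm), 86.0 (free energy, low modes after Grimme, 1 M).

The second reaction's barrier in kcal/mol: electronic energy 87.5; with zero-point energy 83.0; enthalpy 82.8; free energy (harmonic, 1 atm) 83.5; free energy (low modes after Grimme, 1 M) 83.3.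

On the left of each arrow stands one structure. Moving the standard state from 1 atm to 1 M leaves both free-energy barriers as they are: in each reaction one species goes in and one saddle point comes out. Apart from the standard state, the last step moves the first reaction's barrier by about -0.3 and the second's by about -0.1 kcal/mol: the low modes' treatment after Grimme.

The two barriers, within 1.0 kcal/mol of each other in electronic energy, lie 2.7 kcal/mol apart in free energy (low modes after Grimme, 1 M), the first reaction's the higher. Zero-point energy changes the first reaction's barrier less the second's by +2.2, the step to enthalpy by -0.4, the step to free energy by +1.3 and the last step by -0.1 kcal/mol: +3.0 kcal/mol in all, from -0.3 kcal/mol in electronic energy to +2.7 kcal/mol in free energy (low modes after Grimme, 1 M); a plus raises the first reaction's barrier against the second's. No other step moves the gap as far as zero-point energy does; in 74 of every 100 pairs of this kind (a hydrogen at the changing bonds in one reaction alone; both from one molecule to one) drawn as this one is, computed alike, in which one step leads at all, the same step leads. Zero-point energy shifts the second reaction's barrier by -4.5 and the first reaction's by -2.3 kcal/mol; 2.2 kcal/mol lies between the two steps, and the lower one is the second reaction's.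

O12-H12 breaks in the second reaction, and it sits in the hydroxyl group on C3 of the drawn reactant. Above 2,500 cm-1 the first reaction has ten modes in the reactant and ten at the saddle point, the second thirteen and twelve; in both the first count equals the number of bonds to hydrogen atoms; the second reaction has one such mode fewer at its saddle point and one bond to hydrogen that breaks, O12-H12; the first reaction has none fewer and none that breaks. With the bonds to hydrogen on one side and everything else on the other, the modes above 2,500 cm-1 move the first reaction's barrier by -0.1 and the second's by -5.3 kcal/mol: the second reaction's part is the lower by 5.2 kcal/mol; all other modes together move the first's by -2.2 and the second's by +0.8 kcal/mol. In the pair drawn at the top, the zero-point step is the lower where a hydrogen is among the atoms whose bonds form or break, as in 79 of 100 pairs of this kind; here every pair of the kind is counted, whichever step leads, and only the two zero-point steps are compared. The modes above 2,500 cm-1 are the stretches of the bonds to hydrogen; in the second reaction the hydrogen whose bond breaks has no such stretch at the saddle point, and that stretch's zero-point energy comes off the barrier; all other modes together take back 3.0 kcal/mol of the 5.2 kcal/mol that the modes above 2,500 cm-1 put between the two zero-point steps.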